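The bonds to be made and broken stand in the step `C[Si](C)(C)O[CH2:2][C:5][Cl:1]>>C[Si](C)(C)O/[CH:2]=[CH:5]/[Cl:1]`. H2-C5 forms. H2-C2 breaks. As drawn, from left to right, this step is a 1,2-shift of hydrogen in a singlet carbene. The reactant, `C[Si](C)(C)O[CH2:2][C:5][Cl:1]`, is a trimethylsilyl ether of a chlorinated carbene: its oxygen is attached to C2, a methylene carbon that carries H2 and a second hydrogen, and the neighbouring C5 is the carbene carbon, drawn with no hydrogen and bearing Cl1. The product, `C[Si](C)(C)O/[CH:2]=[CH:5]/[Cl:1]`, is a trimethylsilyl ether of an alkene that carries one chlorine. The former H2 stands on C5 in this structure, and C2 is left with one hydrogen. C2-C5, drawn single in the reactant, rises to a double bond. Across that double bond, the drawing places the oxygen on C2 and Cl1 on C5 trans to each other. Each reaction energy is the difference between the reactant and the product, each at its lowest located minimum: what the product side has, less what the reactant side has; a single level serves throughout, B3LYP-D3(BJ)/def2-SVP in the gas phase, for geometries and harmonic frequencies too; the class is one in which one molecule becomes another; free energies are for ideal gases at 298.15 K, each species at 1 atm. This step has an electronic reaction energy of -62.9 kcal/mol; in free energy it stands at -60.0 kcal/mol: a correction of +2.9 kcal/mol. By itself the entropy term is +1.4 kcal/mol: no molecule is gained or lost, so little free motion is traded for vibration or back; zero-point energy and thermal enthalpy make up the other +1.5 kcal/mol of the correction. Over 14,077 computed steps of every class in which one molecule becomes another (up to 26 non-hydrogen atoms), the corrections have their median at 0.0 kcal/mol; -1.7 kcal/mol to +2.8 kcal/mol holds four in five; without a class to go by, the estimate is the electronic reaction energy itself, give or take 2.8 kcal/mol. In this one class 117 steps are counted: median correction +1.7 kcal/mol, four fifths of them between +0.3 kcal/mol and +2.8 kcal/mol; the step told here stands over that range. The finer rule puts the reaction energy in free energy of a further step of the class at its electronic reaction energy plus 1.7 kcal/mol, margin 1.4 kcal/mol (how far that range reaches from its median); what the margin covers is the correction's spread, not the error of a reaction energy. This step by the coarser rule: -62.9 kcal/mol unchanged, against -60.0 kcal/mol from the calculation, a gap of 2.9 kcal/mol, outside that rule's margin of 2.8 kcal/mol. With the class known, -62.9 kcal/mol plus 1.7 kcal/mol comes to -61.2 kcal/mol, which leaves 1.2 kcal/mol to the computed -60.0 kcal/mol, inside the class's margin of 1.4 kcal/mol; on this step the class's rule is the closer of the two; since the class's margin is the longer side of the class's range, a step beyond the end nearer the median can still lie inside that margin.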